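`O=[c:8]1[o:3][c:2](-c2ccc(-c3c(F)c(F)c(F)c(F)c3F)s2)[n:9][s:4]1`

C2, the ring carbon between O3 and N9, carries a thiophene ring, and that thiophene in turn bears a pentafluorophenyl group. C8, between O3 and S4, carries the exocyclic oxygen of a carbonyl group. The step as drawn is `O=[c:8]1[o:3][c:2](-c2ccc(-c3c(F)c(F)c(F)c(F)c3F)s2)[n:9][s:4]1>>O=[C:8]=[O:3].Fc1c(F)c(F)c(-c2ccc([C:2]#[N+:9][S-:4])s2)c(F)c1F`. As drawn, from left to right, this step is a loss of carbon dioxide from a 1,3,4-oxathiazol-2-one to a nitrile sulfide. Two ring bonds must break, C2-O3 and S4-C8.

What can be said before any energy is at hand? The forecaster reasoned that a step of this type would need heating, and it judged the barrier from that. The forecaster judged that neither the thiophene nor the pentafluorophenyl group would change the character of the step. The forecaster expected the reaction energy to be positive. It reasoned that carbon dioxide would nearly repay the reactive nitrile sulfide and the ring given up.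

What has to be fixed first is which energy is meant. Energies are given in electronic energy at ωB97M-V/def2-TZVP//B3LYP-D3(BJ)/def2-SVP in the gas phase, unless something else is named, and a barrier is counted from the minimum at the reactant end of the path. How high, then, is the saddle point? The calculation arrives at a barrier in electronic energy above the minimum at the reactant end of the path at ωB97M-V/def2-TZVP//B3LYP-D3(BJ)/def2-SVP in the gas phase that comes to 42.8 kcal/mol. The blind forecast of 32.0 kcal/mol for the barrier in electronic energy above the minimum at the reactant end of the path at ωB97M-V/def2-TZVP//B3LYP-D3(BJ)/def2-SVP in the gas phase came out 10.8 kcal/mol too low.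

Is that figure the whole answer? It is bare electronic energy, and the vibrations are still to come. The zero-point correction brings a barrier in electronic energy with zero-point energy above the minimum at the reactant end of the path at ωB97M-V/def2-TZVP//B3LYP-D3(BJ)/def2-SVP in the gas phase that comes to 40.7 kcal/mol. For enthalpy the calculation has a barrier in enthalpy above the minimum at the reactant end of the path at ωB97M-V/def2-TZVP//B3LYP-D3(BJ)/def2-SVP in the gas phase that comes to 41.2 kcal/mol. What stands once free energy is asked for? The harmonic treatment gives a barrier in free energy (harmonic, 1 atm) above the minimum at the reactant end of the path at ωB97M-V/def2-TZVP//B3LYP-D3(BJ)/def2-SVP in the gas phase that comes to 39.1 kcal/mol. How much hangs on the low modes? Their separate treatment gives a barrier in free energy (low modes after Grimme, 1 atm) above the minimum at the reactant end of the path at ωB97M-V/def2-TZVP//B3LYP-D3(BJ)/def2-SVP in the gas phase that comes to 39.7 kcal/mol. A further question is the reference: the standard state of a free energy fixes the conditions it refers to, for a dissolved species a set concentration, as against a set pressure for a gas. At the concentration reference, the harmonic route yields a barrier in free energy (harmonic, 1 M) above the minimum at the reactant end of the path at ωB97M-V/def2-TZVP//B3LYP-D3(BJ)/def2-SVP in the gas phase that comes to 39.1 kcal/mol. The low-mode route there yields a barrier in free energy (low modes after Grimme, 1 M) above the minimum at the reactant end of the path at ωB97M-V/def2-TZVP//B3LYP-D3(BJ)/def2-SVP in the gas phase that comes to 39.7 kcal/mol.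

All of this rests on one level of theory, and a sceptic asks what others say on the same structures. Keeping the structures of the saddle point and of the minima on both sides as B3LYP-D3(BJ)/def2-SVP gave them, the barrier in electronic energy above the minimum at the reactant end of the path in the gas phase is 34.2 kcal/mol at B3LYP-D3(BJ)/def2-SVP, 35.0 kcal/mol at B3LYP/6-31G(d), 39.4 kcal/mol at ωB97X-D/6-311+G(d,p), 42.1 kcal/mol at ωB97X-D/def2-TZVP and 42.8 kcal/mol at ωB97M-V/def2-TZVP. How far does each stand from the level that made the geometries? Set against B3LYP-D3(BJ)/def2-SVP, B3LYP/6-31G(d)//B3LYP-D3(BJ)/def2-SVP moves the barrier, counted from the minimum at the reactant end of the path, by 0.8 kcal/mol, which counts as about the same, both in electronic energy in the gas phase. Next, set against B3LYP-D3(BJ)/def2-SVP, ωB97X-D/6-311+G(d,p)//B3LYP-D3(BJ)/def2-SVP raises the barrier, counted from the minimum at the reactant end of the path, by 5.2 kcal/mol, both in electronic energy in the gas phase. Then, set against B3LYP-D3(BJ)/def2-SVP, ωB97X-D/def2-TZVP//B3LYP-D3(BJ)/def2-SVP raises the barrier, counted from the minimum at the reactant end of the path, by 7.9 kcal/mol, both in electronic energy in the gas phase.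

Does a surrounding continuum move the saddle point relative to its reactant? Going from the gas phase to a conductor-like polarizable continuum model of acetonitrile at B3LYP-D3(BJ)/def2-SVP, in electronic energy, moves the barrier, counted from the minimum at the reactant end of the path, by 0.8 kcal/mol, which counts as about the same, and going from the gas phase to the SMD (solvation model based on density) continuum model of acetonitrile at B3LYP-D3(BJ)/def2-SVP, in electronic energy, moves the barrier, counted from the minimum at the reactant end of the path, by 0.8 kcal/mol, which counts as about the same. For the other solvent, going from the gas phase to a conductor-like polarizable continuum model of toluene at B3LYP-D3(BJ)/def2-SVP, in electronic energy, moves the barrier, counted from the minimum at the reactant end of the path, by 0.3 kcal/mol, which counts as about the same, and going from the gas phase to the SMD (solvation model based on density) continuum model of toluene at B3LYP-D3(BJ)/def2-SVP, in electronic energy, moves the barrier, counted from the minimum at the reactant end of the path, by 0.6 kcal/mol, which counts as about the same.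

Where does the step lead? The calculation finds a reaction energy of 7.7 kcal/mol in electronic energy between the minima at the two ends of the path at B3LYP-D3(BJ)/def2-SVP in the gas phase. It also reports a reaction energy of 18.0 kcal/mol in electronic energy between the minima at the two ends of the path at ωB97M-V/def2-TZVP//B3LYP-D3(BJ)/def2-SVP in the gas phase. The blind forecast of 7.0 kcal/mol for the reaction energy in electronic energy between the minima at the two ends of the path at ωB97M-V/def2-TZVP//B3LYP-D3(BJ)/def2-SVP in the gas phase came out 11.0 kcal/mol too low.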